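Starting from `CCC(=O)C(N)=C=N`, where can the ethyl group go once it leaves the carbonyl carbon, and how high is the barrier on each route?

Let us begin with what the two computed paths share. Both start from the same structure, here with its labels: `C[CH2:2][C:6](=[O:3])[C:9](N)=[C:5]=N`. C2 is the methylene end of the ethyl group on C6, and C2-C6 breaks on each path. C6 also carries the carbonyl oxygen O3, C9 carries the amino group, and C5 stands between C9 and the nitrogen. On each path, C9-C5 drops to a single bond.

The paths part over where C2 goes. On path 1, C2-C5 forms and C6-C9 rises to a double bond. The product as drawn is `[H]/N=[C:5](\[CH2:2]C)[C:9](N)=[C:6]=[O:3]`, with the ethyl group on C5. On path 2, C2-C9 forms and C6-C5 forms as well. The product as drawn is `[H]/N=[C:5]1\[C:6](=O)[C:9]1(N)[CH2:2]C`, a ring of three atoms, C5, C6 and C9, with the ethyl group on C9 beside the amino group.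

That leaves three questions. What do the two transition states look like? How high is each barrier? And what differs between the two saddle points?

Take the shapes to begin with. At the transition state of path 1, four of the five reacting atoms form a ring, and a bond that changes only in its computed order, C6-O3, lies outside it. At the transition state of path 2, the reacting atoms form a ring of four atoms.

To follow the bonds we need a measure. By bond order is meant the Wiberg bond order in the IAO basis, by charge the IAO charge, at B3LYP-D3(BJ)/def2-SVP. How far have the forming and breaking bonds come? On average the two forming and breaking bonds stand at 48% of their change in bond order at the transition state of path 1. On average the three forming and breaking bonds stand at 50% of their change in bond order at the transition state of path 2. And where does each saddle point sit along its path? The transition state is central in both paths.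

Now the heights. Unless something else is named, an energy here is an electronic energy at ωB97M-V/def2-TZVP on geometries from B3LYP-D3(BJ)/def2-SVP in the gas phase, and a barrier is counted from the minimum at the reactant end of the path. For this pair, going from path 1 to path 2 raises the barrier in electronic energy above the minimum at the reactant end of the path at ωB97M-V/def2-TZVP//B3LYP-D3(BJ)/def2-SVP in the gas phase by 19.2 kcal/mol, from 57.8 kcal/mol to 77.0 kcal/mol. On these two barriers, path 1 is favoured over path 2, of the paths computed. And the two ends of each path? The reaction energy in electronic energy between the minima at the two ends of the path at ωB97M-V/def2-TZVP//B3LYP-D3(BJ)/def2-SVP in the gas phase on path 2, 36.1 kcal/mol, is higher than that on path 1, -3.0 kcal/mol. Two further barriers belong here. The calculation also shows a barrier on path 1 of 55.0 kcal/mol in electronic energy above the minimum at the reactant end of the path at B3LYP-D3(BJ)/def2-SVP in the gas phase. Beside that stands a barrier on path 2 of 76.5 kcal/mol in electronic energy above the minimum at the reactant end of the path at B3LYP-D3(BJ)/def2-SVP in the gas phase.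

What sets the two transition states apart? Begin with how evenly the bonds change. The synchronicity at the transition state of path 2, 0.67, is smaller than that at the transition state of path 1, 0.83. Within path 2, which of the three bonds has come furthest? At the transition state of path 2, C6-C5 is further along than C2-C6, and at the transition state of path 2, C2-C6 is further along than C2-C9.

Now look at the two atoms of the breaking bond, C2-C6, at each saddle point. For the carbonyl carbon, the charge on C6 at the transition state of path 2, 0.27 e, is more negative than that at the transition state of path 1, 0.37 e. For the atom that travels, the charge on C2 at the transition state of path 2, -0.23 e, is more positive than that at the transition state of path 1, -0.36 e. Does the charge on C2 at the transition state go along with the barrier here?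

In this pair the lower barrier in electronic energy above the minimum at the reactant end of the path at ωB97M-V/def2-TZVP//B3LYP-D3(BJ)/def2-SVP in the gas phase goes with the more negative charge on C2 at the transition state.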